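Which bonds change in this step, and what sits on the reacting atoms?

Here is the reaction as drawn: `C1CC1[C:2]#[N+:8][N-:3][CH:9]=[CH2:5]>>C1CC1[C:2]1=[N:8][N:3]=[CH:9][CH2:5]1`. As drawn, from left to right, this step is a 1,5-electrocyclisation of an N-vinyl nitrile imine.

Start with the groups along the chain. C2 bears a cyclopropyl group and carries no hydrogen. A triple bond joins C2 to N8, and N8 bears the formal positive charge. N8 is bonded to N3, which bears the formal negative charge. The vinyl group on N3 consists of C9 and C5: C9 bears one hydrogen and is double-bonded to C5, and C5 is a methylene end with two hydrogens. The reactant is thus an open chain in the order C2, N8, N3, C9, C5. The two charges stand on neighbouring nitrogens, and the carbons C2 and C5 stand at the two ends of the chain, with no bond between them.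

Now the changes, bond by bond. C2-C5 forms, a new bond between the carbon that bears the cyclopropyl group and the methylene end. N3-C9 rises to a double bond. C9-C5 drops to a single bond. C2-N8 drops to a double bond. The nitrogen-nitrogen link is drawn as a single bond on both sides, and no bond breaks as drawn.

What is new in the product is a five-membered ring. Its ring atoms are C2, N8, N3, C9 and C5, and neither nitrogen bears a formal charge. The cyclopropyl group now stands on the ring at C2, and C5 is the ring's methylene carbon.

In this class one molecule passes through the saddle point; level, geometries and harmonic frequencies: B3LYP-D3(BJ)/def2-SVP, gas phase; both barriers count from the reactant at its lowest located minimum. Added here is the change in zero-point energy, the energy that a molecule's vibrations keep even at absolute zero. This reaction's barrier: 16.5 kcal/mol in electronic energy, 16.1 kcal/mol with zero-point energy; the correction is -0.4 kcal/mol. 99 reactions counted for the class: a median correction of -0.7 kcal/mol, four in five between -0.8 kcal/mol and -0.5 kcal/mol. For a further reaction of the class: its electronic barrier less 0.7 kcal/mol, margin 0.2 kcal/mol: enough in at least four of five counted reactions. What the median correction gives here, 15.8 kcal/mol, misses the computed 16.1 kcal/mol by 0.3 kcal/mol: outside the margin.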